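`[cH:8]1cncc2n[c:3]([S:7]C3(CCC3)C(=O)O)[n:1]([c:9]12)-[c:10]1[c:4]2[cH:6]cccc2c(C#N)c[cH:5]1`

A: This molecule joins two ring systems by a single bond. One is a naphthalene with a cyano group on the same ring as C10, at the carbon opposite C10. The other is an aromatic five-membered ring fused to an aromatic six-membered ring, and each of those rings holds a nitrogen of its own besides the shared edge. N1 sits in the five-membered ring, and C3 beside it carries S7, which leads on to a cyclobutane carbon that also bears a carboxylic acid. Here it is: `[cH:8]1cncc2n[c:3]([S:7]C3(CCC3)C(=O)O)[n:1]([c:9]12)-[c:10]1[c:4]2[cH:6]cccc2c(C#N)c[cH:5]1`. The start and the end share this one drawing, and no bond forms or breaks.

B: The moving part is N1-C10, the link between the five-membered ring and the naphthalene. The motion is the passage of two linked aromatic rings through one plane.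

A: Which atoms flank that bond?

B: Next to the axis, C9 belongs to a fused ring, C3 bears a sulfur substituent, C5 bears a hydrogen and C4 belongs to a fused ring. Going through the plane brings C3 past C5 and C9 past C4. Track H6 on the ring carbon bonded to C4, and H8 on the ring carbon bonded to C9.

A: What produced the numbers?

B: The energies and coordinates were computed with OrbMol v2 (a neural network potential).

A: Tell the forecast first, made from the drawing and the motion alone.

B: The forecaster placed the two ring systems almost perpendicular at the start, reasoning that each side of the N1-C10 bond carried bulk and that weak conjugation across a nitrogen-aryl bond could not compete with those contacts. The forecaster also allowed for a little tilt from sulfur touching the naphthalene face. This passage was judged the gentler of the two flat ones, as it kept sulfur away from the peri hydrogen. Two contacts still had to happen at once, S7 against H5 and H8 against H6, and the forecaster rated the first as the worse, sulfur being large. Relief was sought in the five-membered ring, whose exterior angles would open and splay S7 and H8 away from the naphthalene, and in bonds that could bend and rings that could buckle at the barrier top. The forecaster therefore placed the barrier below that of a true binaphthyl but well above that of a simple phenylnaphthalene. The distant cyano and acid groups were thought to matter little.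

A: Now the calculation. What did the twist do?

B: The twist about N1-C10 runs from about 75° through 18° at the saddle point to about 70°. The guess of 83° for the twist at the start was about 8° too wide. The potential was fitted to ωB97M-V/def2-TZVPD.

A: What happened at the contacts named in the forecast?

B: At the transition state, where C3 meets C5, S7···H5 is down to 2.33 Å. At the transition state, where C9 meets C4, H8···H6 is down to 1.78 Å. The torsion angle C3-N1-C10-C4 measures 164° at the transition state.

A: What about the bond itself and the angle beside it?

B: At the start N1-C10 is 1.42 Å, at the saddle point 1.43 Å, at the end 1.42 Å. At the start the angle C9-N1-C10 is 127°, at the transition state 135°, at the end 126°.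

A: What did the barrier cost?

B: Barriers count from the first minimum, in gas-phase electronic energy, where nothing else is named. The path needs a climb of 29.4 kcal/mol in electronic energy to the saddle point, and the calculation gives 30.6 kcal/mol as the free energy of activation at 298 K (low modes after Grimme). The path started from one initial conformer. On the barrier in electronic energy the forecaster named 19.0 kcal/mol, which is 10.4 kcal/mol too low.

A: How do the start and the end compare?

B: The end minus the start is 0.7 kcal/mol in electronic energy, too little to call one the lower. The free energy of the step at 298 K comes to 0.6 kcal/mol.

A: What stayed outside the calculation?

B: The passage with C3 facing C4 was not computed.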